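Notes on one step, for later: `O=C(/[CH:3]=[CH:6]/c1ccccc1)[C@@H]1NC(NC(C)=C1C(Nc1c(cccc1)Cl)=O)=O.[CH:2]1=[CH:5][CH:8]=[CH:9]C1>>C([C@H]1C(C(=O)Nc2ccccc2Cl)=C(C)NC(N1)=O)(=O)[C@H:3]1[C@H:6](c2ccccc2)[C@@H:9]2[CH:8]=[CH:5][C@H:2]1C2`

The forecaster thought the cyclopentadiene should react readily because its ring would keep it in the shape the reaction needs. What the drawing itself shows: C3 is bonded to the ketone carbonyl and C6 to the phenyl ring, and C3-C6 is the double bond of the substrate. C9-C8 and C5-C2 are the double bonds of the cyclopentadiene, joined by the single bond C8-C5. C6-C9 and C3-C2 are the two bonds that form. In the product C3-C6, C9-C8 and C5-C2 have dropped to single bonds, and C8-C5 has risen to a double bond. The forecaster had the drawings, the changing bonds, the method and the questions, but no number.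

It reasoned that one ketone carbonyl would be only a moderate activator of the alkene in the gas phase with no acid present. The phenyl group on C6 was expected to slow the step, since its conjugation with the alkene would be lost as C6 became pyramidal and the group would encumber the forming bond. The forecaster judged that the large dihydropyrimidinone substituent should act mainly indirectly. That substituent might bind the diene in the reactants, and some of this contact might be lost at the saddle point. It reasoned that the barrier would be counted from those bound partners and should exceed the apparent barrier of a simple enone. It guessed one figure for that barrier.

The forecaster expected an asynchronous transition state. The carbonyl was thought to polarize the alkene so that C6 would be the electrophilic end with the largest acceptor coefficient, so C6-C9 should be the shorter forming bond. Charge build-up on the diene and enolate-like character at C3 should reinforce this. The phenyl group should moderate the imbalance through its conjugation with C6 and its presence there. The forecaster expected a clear but moderate gap between the two forming bonds and guessed a length for each.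

This is a Diels-Alder reaction.

Both geometries and energies are those of OrbMol v2, a neural network potential. The potential mimics ωB97M-V/def2-TZVPD. A small network trained on similar steps at the potential's target DFT level corrected geometries and energies alike.

Note to self: counting starts at the complex of both partners, in gas-phase electronic energy.

Energies next: this step has a reaction energy that comes to -20.8 kcal/mol from one end of the path to the other. It also carries a 17.4 kcal/mol barrier. The blind forecast of 20.0 kcal/mol for the barrier lies 2.6 kcal/mol over the calculated value. The barrier is counted from a single arrangement and conformer of the partners, and a lower one is not ruled out.

Now the bonds themselves; bond orders (Wiberg) and charges stem from GFN2-xTB. The two forming bonds appear as C6-C9 with a bond order of 0.35 at the saddle and C3-C2 with a bond order of 0.24. The alkene unit has C3-C6 with a bond order of 1.40. Around the diene ring come C9-C8 with a bond order of 1.43, C8-C5 with a bond order of 1.39 and C5-C2 with a bond order of 1.50.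

For scale, the product has C6-C9 of length 1.57 Å at the path's product end and C3-C2 measuring 1.58 Å in the path's last minimum. Turning to the saddle point, the computed structure shows C6-C9 measuring 2.11 Å at the saddle point. The guess of 2.12 Å for C6-C9 is 0.01 Å longer than the calculated value. The other new bond appears as C3-C2 measuring 2.34 Å at the transition state. The guess of 2.38 Å for C3-C2 is 0.04 Å longer than the calculated value. The carbonyl group on the alkene lies away from the diene (exo), and the other approach is not told here.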